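The first thought on seeing the two structures goes to the two ends of the alkene, in the reaction as drawn: `CC[N+:1](=[CH2:2])[O-:3].FC(F)[C:8]1=[CH:9]CCC1>>CC[N:1]1[CH2:2][C@@H:9]2CCC[C@:8]2(C(F)F)[O:3]1`. The forecaster thought these two ends would differ strongly. As drawn, from left to right, this step is a 1,3-dipolar cycloaddition of a nitrone to an alkene. The ring that holds the reacting double bond sits under the dipole's middle atom, and the group on that ring's reacting carbon points away from that atom. Partner A is `[CH2:2]=[N+:1]([O-:3])CC`, which bears N1, C2 and O3, and partner B is `FC(F)[C:8]1=[CH:9]CCC1`, which bears C8 and C9.

The drawing can be read before any energy enters. In partner A, C2 is the methylene end and is joined to N1 by the double bond. N1 carries the ethyl group and a formal positive charge, and O3 carries the formal negative charge. In partner B, the double bond C9-C8 lies in a ring of five carbons, which three methylene groups complete. C8 carries the difluoromethyl group and C9 carries one hydrogen. Two bonds form, C2-C9 and O3-C8. C9-C8 drops to a single bond, and C2-N1 drops to a single bond. A new ring closes through N1, C2, C9, C8 and O3, and it shares C8 and C9 with the carbon ring of partner B. In the product C8 bears no hydrogen, while C9 keeps its one.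

The forecaster reasoned that the difluoromethyl group would polarize the alkene and leave some positive character at C8, which is probably mistaken, as such a group usually makes the far carbon, C9, the electron-poor end. It thought this supposed positive character should draw O3 toward C8. The forecaster also argued that a tertiary carbon on its way to a quaternary centre would resist a short contact with oxygen. The forecaster concluded that C2-C9 should be the more advanced bond at the transition state, with O3-C8 the longer of the two. It guessed a length for each. The forecaster judged a trisubstituted alkene held in a ring to be a poor dipolarophile beside a terminal alkene. It thought the difluoromethyl group would activate the alkene only weakly. From these points it guessed a free-energy barrier above the complex of the partners. The forecaster pictured a transition state in the central region, with both bonds partly formed. It expected the pyramidalization at the alkene carbons to be incomplete.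

The path itself comes next. Along the path the bonds change in one stage. The optimised saddle point has a C2-C9 distance of 2.11 Å at the transition state. The forecast of 2.20 Å for C2-C9 came out 0.09 Å too long, which counts as a hit. Across the forming ring, the same structure shows an O3-C8 distance of 2.15 Å. The forecast of 2.40 Å for O3-C8 came out 0.25 Å too long. The finished ring of the product has a C2-C9 distance of 1.53 Å at the product end of the path and an O3-C8 distance of 1.43 Å.

Distances give one measure and bond orders a second, and by bond order is meant the Wiberg bond order in the IAO basis, by charge the IAO charge, at B3LYP-D3(BJ)/def2-SVP. The two forming bonds show a C2-C9 bond order of 0.44 at the transition state and an O3-C8 bond order of 0.32. The bonds of the old skeleton show a C2-N1 bond order of 1.35, a C9-C8 bond order of 1.43 and an N1-O3 bond order of 1.21. Along the path, C2-C9 stands at 44% of its change in bond order, while O3-C8 stands at 33% of its change in bond order. On average the two forming bonds stand at 39% of their change in bond order, with a synchronicity of 0.86 at the transition state. The blind forecast that the transition state would be central does not hold: the transition state is early.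

What of the charges and orbitals of the two partners? At the saddle point the partners carry a net charge of -0.01 e on partner A at the transition state and a net charge of 0.01 e on partner B at the transition state. The frontier orbitals of the first molecule are the HOMO of partner A at -6.1 eV at B3LYP-D3(BJ)/def2-SVP and the LUMO of partner A at -0.7 eV at B3LYP-D3(BJ)/def2-SVP. Those of the second are the HOMO of partner B at -7.0 eV at B3LYP-D3(BJ)/def2-SVP and the LUMO of partner B at -0.1 eV at B3LYP-D3(BJ)/def2-SVP. Between the two pairings, the gap from the HOMO of partner A to the LUMO of partner B at B3LYP-D3(BJ)/def2-SVP, 6.0 eV, is smaller than the gap from the HOMO of partner B to the LUMO of partner A at B3LYP-D3(BJ)/def2-SVP, 6.3 eV.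

What remains is the energy of the step, and unless something else is named, barriers are counted from the complex of the two partners and given in free energy (low modes after Grimme, 1 M), in the gas phase, at ωB97M-V/def2-TZVP//B3LYP-D3(BJ)/def2-SVP. What does each partner pay to reach the saddle point? Partner A needs 14.3 kcal/mol of electronic energy to distort partner A into its transition-state shape at B3LYP-D3(BJ)/def2-SVP in the gas phase. Partner B needs 12.0 kcal/mol of electronic energy to distort partner B into its transition-state shape at B3LYP-D3(BJ)/def2-SVP in the gas phase. Once the two meet, the calculation has an electronic interaction energy of -21.5 kcal/mol between the two distorted partners at the transition state at B3LYP-D3(BJ)/def2-SVP in the gas phase. The finished step carries a -23.2 kcal/mol reaction energy between the minima at the two ends of the path, in free energy (low modes after Grimme, 1 M) at ωB97M-V/def2-TZVP//B3LYP-D3(BJ)/def2-SVP in the gas phase.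

Two solvents enter next. At B3LYP-D3(BJ)/def2-SVP, in electronic energy, the SMD (solvation model based on density) continuum model of acetonitrile in place of the gas phase raises the barrier, counted from the separated molecules, by 3.5 kcal/mol. At B3LYP-D3(BJ)/def2-SVP, in electronic energy, the SMD (solvation model based on density) continuum model of toluene in place of the gas phase raises the barrier, counted from the separated molecules, by 2.5 kcal/mol. How high is the climb itself? The barrier in free energy (low modes after Grimme, 1 M) above the complex of the two partners in the gas phase, always with the saddle point and the minima on both sides as optimised at B3LYP-D3(BJ)/def2-SVP, comes to 17.0 kcal/mol at B3LYP-D3(BJ)/def2-SVP, 19.8 kcal/mol at B3LYP/6-31G(d), 16.8 kcal/mol at B3LYP-D3(BJ)/6-31G(d), 20.2 kcal/mol at B3LYP-D3(BJ)/def2-TZVP and 21.0 kcal/mol at ωB97M-V/def2-TZVP. The blind forecast of 22.0 kcal/mol for the barrier in free energy (low modes after Grimme, 1 M) above the complex of the two partners at ωB97M-V/def2-TZVP//B3LYP-D3(BJ)/def2-SVP in the gas phase came out 1.0 kcal/mol too high, which counts as a hit.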